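`COC(=O)C[N+:1](=[CH2:8])[O-:9].Cl[C:2]#[CH:3]`

Start with the ends that react. On the nitrone, C8 is a bare methylene on N1, O9 carries the formal negative charge, and N1 carries the formal positive charge plus a methylene leading to the methyl ester. On the alkyne, C2 bears the chlorine and C3 bears a hydrogen. As drawn: `COC(=O)C[N+:1](=[CH2:8])[O-:9].Cl[C:2]#[CH:3]>>COC(=O)C[N:1]1[CH2:8][CH:3]=[C:2](Cl)[O:9]1`.

As drawn, from left to right, this step is a 1,3-dipolar cycloaddition of a nitrone to an alkyne.

Two bonds form, C8-C3 and O9-C2. C8-N1 drops to a single bond. The product ring runs N1, C8, C3, C2, O9, which makes five atoms, with C3-C2 drawn as a double bond and the chlorine still on C2.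

The forecaster judged the nitrone small and open at C8. It thought the ester one carbon away from N1 would change little. It thought the chlorine would lower the empty orbital of the alkyne somewhat and would polarise it toward C3. It mistook C8 for the nucleophilic end, which in a nitrone is the oxygen, and so reasoned that pairing C3 with C8 and C2 with O9 would be the matched orientation. The forecaster concluded that this pairing should face a barrier below that of an alkene partner. The forecaster expected the reaction energy to be strongly negative, because a weak pi component of the triple bond would be traded for two strong sigma bonds.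

Now for the calculation. The setting, unless another is named: electronic energy, ωB97M-V/def2-TZVP//B3LYP-D3(BJ)/def2-SVP, the gas phase, with a barrier measured from the separated molecules.

The saddle point sits at a barrier that comes to 10.4 kcal/mol in electronic energy above the separated molecules at ωB97M-V/def2-TZVP//B3LYP-D3(BJ)/def2-SVP in the gas phase.

The blind forecast of 14.5 kcal/mol for the barrier in electronic energy above the separated molecules at ωB97M-V/def2-TZVP//B3LYP-D3(BJ)/def2-SVP in the gas phase was 4.1 kcal/mol too high.

Next, the same structures under other functionals and basis sets: with the saddle point and the minima on both sides kept as optimised at B3LYP-D3(BJ)/def2-SVP, the barrier in electronic energy above the separated molecules in the gas phase comes to 5.6 kcal/mol at B3LYP-D3(BJ)/def2-SVP, 9.8 kcal/mol at B3LYP-D3(BJ)/def2-TZVP, 5.0 kcal/mol at PBE0-D3(BJ)/def2-SVP, 11.0 kcal/mol at ωB97X-D/6-311+G(d,p) and 10.4 kcal/mol at ωB97M-V/def2-TZVP.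

Staying with the same functional, going from B3LYP-D3(BJ)/def2-SVP to B3LYP-D3(BJ)/def2-TZVP//B3LYP-D3(BJ)/def2-SVP, in electronic energy in the gas phase, raises the barrier, counted from the separated molecules, by 4.2 kcal/mol.

Swapping the functional, going from B3LYP-D3(BJ)/def2-SVP to PBE0-D3(BJ)/def2-SVP//B3LYP-D3(BJ)/def2-SVP, in electronic energy in the gas phase, moves the barrier, counted from the separated molecules, by 0.6 kcal/mol: the two values count as about the same.

Then comes the third comparison, where going from B3LYP-D3(BJ)/def2-SVP to ωB97X-D/6-311+G(d,p)//B3LYP-D3(BJ)/def2-SVP, in electronic energy in the gas phase, raises the barrier, counted from the separated molecules, by 5.4 kcal/mol.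

Now to where the step leads.

The path has a -53.2 kcal/mol reaction energy in electronic energy between the minima at the two ends of the path at B3LYP-D3(BJ)/def2-SVP in the gas phase.

The same minima have a -55.8 kcal/mol reaction energy in electronic energy between the minima at the two ends of the path at ωB97M-V/def2-TZVP//B3LYP-D3(BJ)/def2-SVP in the gas phase.

The separate molecules have a -59.1 kcal/mol reaction energy in electronic energy between the separate, relaxed molecules of the two sides at ωB97M-V/def2-TZVP//B3LYP-D3(BJ)/def2-SVP in the gas phase.

The blind forecast of -43.0 kcal/mol for the reaction energy in electronic energy between the separate, relaxed molecules of the two sides at ωB97M-V/def2-TZVP//B3LYP-D3(BJ)/def2-SVP in the gas phase was 16.1 kcal/mol too high.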